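Notes to self on the allyl vinyl ether `C=C(C)OC/C=C/C(C)(C)C`, with labels `CC(C)(C)/[CH:9]=[CH:4]/[CH2:6][O:3][C:7](C)=[CH2:8]`. Start with what sits where. C9 carries the tert-butyl group and is double-bonded to C4. C4 is joined to the methylene C6, and C6 hangs on the ether oxygen O3. O3 is bonded to C7, which carries a methyl group and a double bond to the terminal methylene C8. Read along the chain: C8, C7, O3, C6, C4, C9.

The product is `[CH2:6]=[CH:4][C@@H:9]([CH2:8][C:7](C)=[O:3])C(C)(C)C`. Comparing the two drawings gives the bookkeeping. C8-C9 forms, and this new bond puts the tert-butyl carbon next to the chain that ends in the ketone. O3-C6 breaks. C7-O3 rises to a double bond, which is the ketone carbonyl of the product. C6-C4 rises to a double bond, the new terminal vinyl group. C8-C7 drops to a single bond and C4-C9 drops to a single bond. C9 ends up as a stereocentre with four different groups. One bond forms, one breaks, and all of it happens in the same step.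

At the saddle point the reacting atoms form a ring of six atoms, and the optimised structure has it in the boat shape. The saddle point and the minima on both sides were optimised at B3LYP-D3(BJ)/def2-SVP; every other level below is a single point on those geometries.

Questions to keep open while reading on. How high is the barrier at the level of the geometries? What does each other level make of the same saddle point, and which way does each shift go?

Convention before any number: energies are given in electronic energy at B3LYP-D3(BJ)/def2-SVP in the gas phase, unless something else is named, and a barrier is counted from the reactant at its lowest located minimum. For the climb, the calculation finds a barrier of 29.5 kcal/mol in electronic energy above the reactant at its lowest located minimum at B3LYP-D3(BJ)/def2-SVP in the gas phase. For the whole step it yields a reaction energy in electronic energy between the separate, relaxed molecules of the two sides at B3LYP-D3(BJ)/def2-SVP in the gas phase that comes to -16.4 kcal/mol.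

Now the single points, one family of names in order of basis set. The next entry is a barrier of 36.7 kcal/mol in electronic energy above the reactant at its lowest located minimum at M06-2X/6-31G(d)//B3LYP-D3(BJ)/def2-SVP in the gas phase. As for the shift, set against B3LYP-D3(BJ)/def2-SVP, M06-2X/6-31G(d)//B3LYP-D3(BJ)/def2-SVP raises the barrier, counted from the reactant at its lowest located minimum, by 7.2 kcal/mol, both in electronic energy in the gas phase. Then comes a barrier of 35.9 kcal/mol in electronic energy above the reactant at its lowest located minimum at M06-2X/6-311+G(d,p)//B3LYP-D3(BJ)/def2-SVP in the gas phase. Here set against B3LYP-D3(BJ)/def2-SVP, M06-2X/6-311+G(d,p)//B3LYP-D3(BJ)/def2-SVP raises the barrier, counted from the reactant at its lowest located minimum, by 6.5 kcal/mol, both in electronic energy in the gas phase. The third of this family has a barrier of 37.2 kcal/mol in electronic energy above the reactant at its lowest located minimum at M06-2X/def2-TZVP//B3LYP-D3(BJ)/def2-SVP in the gas phase. For that one, set against B3LYP-D3(BJ)/def2-SVP, M06-2X/def2-TZVP//B3LYP-D3(BJ)/def2-SVP raises the barrier, counted from the reactant at its lowest located minimum, by 7.7 kcal/mol, both in electronic energy in the gas phase.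

One level is left, and it comes out with a barrier of 34.2 kcal/mol in electronic energy above the reactant at its lowest located minimum at ωB97X-D/6-311+G(d,p)//B3LYP-D3(BJ)/def2-SVP in the gas phase. Its shift: set against B3LYP-D3(BJ)/def2-SVP, ωB97X-D/6-311+G(d,p)//B3LYP-D3(BJ)/def2-SVP raises the barrier, counted from the reactant at its lowest located minimum, by 4.7 kcal/mol, both in electronic energy in the gas phase.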